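Which bond breaks when this small ring opens, and how high is the barrier for it?

Let us begin by writing the reaction down with its labels: `CO[C@H:7]1[C:1](=O)[CH:4]=[C:9]1C>>CO/[CH:7]=[C:9](/C)[CH:4]=[C:1]=O`. Take the left side on its own. The reactant `CO[C@H:7]1[C:1](=O)[CH:4]=[C:9]1C` has a four-membered ring made of carbon alone, and going round it we meet C1, C4, C9 and C7. C1 is the carbonyl carbon of the ring, with its oxygen outside the ring. C7, one neighbour of C1, is the one saturated ring carbon: it bears a methoxy group and a hydrogen, and it is a stereocentre. C4, the other neighbour of C1, bears a hydrogen, and C9 bears a methyl group. The ring's carbon-carbon double bond joins C4 and C9.

Now the right side. The ring is gone, and an open chain runs from the methoxy group through C7, C9, C4 and C1 to the carbonyl oxygen. Every carbon has kept the groups it started with. The product has one double bond between C7 and C9 and another between C4 and C1, and C1 also keeps its double bond to oxygen, so C1 is now a ketene carbon. C7 is now a doubly bonded carbon, and the stereocentre is gone.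

Reading the two sides against each other gives an electrocyclic ring opening. The one link between atoms that disappears is the ring bond joining the carbonyl carbon to the methoxy-bearing carbon, and no new link appears between atoms that were apart. The other changes are a reshuffling of electrons along the chain: the pair from the broken ring bond and the pair from the ring's double bond end up in the two new carbon-carbon double bonds.

The height of the barrier takes a calculation.

No structure was relaxed in a solvent: each number there rests on single points at the gas-phase geometries and is set against the gas phase; energies are electronic, at B3LYP-D3(BJ)/def2-SVP, the barrier counted from the minimum at the reactant end of the path; 0.5 kcal/mol or less counts as about the same.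

For this ring opening the calculation finds a barrier of 33.5 kcal/mol in the gas phase.

Acetonitrile raises the barrier by 2.0 kcal/mol in the conductor-like model and raises it by 2.5 kcal/mol in SMD.

Toluene raises the barrier by 1.1 kcal/mol in the conductor-like model and raises it by 1.7 kcal/mol in SMD.

In the conductor-like model the barrier comes out 0.9 kcal/mol higher in acetonitrile than in toluene.

The charges are IAO charges.

The labelled atoms are the ring carbons C1, C4, C7 and C9 as drawn in the reactant: C1-C7 breaks, C1-C4 rises to a double bond, C9-C7 rises to a double bond, and C4-C9 drops to a single bond.

Signs aside, the labelled atoms bear 0.13 e more charge at the transition state than at the reactant end of the path.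

In every 100 steps computed alike whose labelled atoms bear over 0.10 e more charge, signs aside, at the transition state, acetonitrile in the conductor-like model lowers the barrier in 64, raises it in 16 and leaves it about the same in 20: this step belongs to the 16 with the higher barrier; in SMD acetonitrile raises this step's barrier.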